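`Fc1cc(F)cc([S@:5](=[O:9])[S:7][CH2:8]c2ccccc2)c1`

The sulfur S5 in `Fc1cc(F)cc([S@:5](=[O:9])[S:7][CH2:8]c2ccccc2)c1` carries the oxygen O9, a difluorophenyl ring and a second sulfur, S7. S7 is joined to C8, a benzylic carbon that bears a phenyl ring and the hydrogen H8. The step to follow is `Fc1cc(F)cc([S@:5](=[O:9])[S:7][CH2:8]c2ccccc2)c1>>Fc1cc(F)cc([S:5][OH:9])c1.c1ccc([CH:8]=[S:7])cc1`. On the drawn structures, H8-O9 forms, H8-C8 breaks and S7-S5 breaks, while C8-S7 rises to a double bond and S5-O9 drops to a single bond. The step drawn here, read from left to right, is a syn elimination of a thiosulfinate over five centres, giving a thiocarbonyl compound and a sulfenic acid.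

The forecaster pictured O9 acting as an internal base on H8. From the structures one would expect the phenyl ring on C8 to help, through conjugation with the growing carbon-sulfur double bond. The forecaster reasoned that the weak S7-S5 bond should be cheap to stretch. It thought that the two fluorine atoms should draw developing negative character toward their ring. Against these aids, bringing O9 into line with H8 would carry a cost. For the whole step, the forecaster expected the products to lie above the reactant. It reasoned that the new oxygen-hydrogen bond and the weak pi part of the carbon-sulfur double bond should fail to repay the two bonds lost. Conjugation in the thiocarbonyl product and the electron-poor ring of the sulfenic acid should limit that cost.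

Here the level is ωB97M-V/def2-TZVP//B3LYP-D3(BJ)/def2-SVP in the gas phase, energies are told in electronic energy and a barrier is measured from the reactant at its lowest located minimum, save where something else is named. The calculation then gives a barrier that comes to 26.3 kcal/mol above the reactant at its lowest located minimum, in electronic energy at ωB97M-V/def2-TZVP//B3LYP-D3(BJ)/def2-SVP in the gas phase. The blind forecast of 26.0 kcal/mol for the barrier in electronic energy above the reactant at its lowest located minimum at ωB97M-V/def2-TZVP//B3LYP-D3(BJ)/def2-SVP in the gas phase turned out 0.3 kcal/mol too low, which counts as a hit.

The same saddle point can be quoted at other levels. One set of structures, the saddle point and the minima on both sides as optimised at B3LYP-D3(BJ)/def2-SVP, gives a barrier in electronic energy above the reactant at its lowest located minimum in the gas phase of 14.3 kcal/mol at B3LYP-D3(BJ)/def2-SVP, 18.5 kcal/mol at B3LYP-D3(BJ)/6-31G(d), 20.2 kcal/mol at M06-2X/6-31G(d), 22.1 kcal/mol at PBE0-D3(BJ)/def2-TZVP and 26.3 kcal/mol at ωB97M-V/def2-TZVP. Each of the following shifts starts from the level of the geometry itself. For the smaller basis of the same functional, going from B3LYP-D3(BJ)/def2-SVP to B3LYP-D3(BJ)/6-31G(d)//B3LYP-D3(BJ)/def2-SVP, in electronic energy in the gas phase, raises the barrier, counted from the reactant at its lowest located minimum, by 4.2 kcal/mol. With a change of functional at that basis, going from B3LYP-D3(BJ)/def2-SVP to M06-2X/6-31G(d)//B3LYP-D3(BJ)/def2-SVP, in electronic energy in the gas phase, raises the barrier, counted from the reactant at its lowest located minimum, by 5.9 kcal/mol. For the remaining hybrid functional, going from B3LYP-D3(BJ)/def2-SVP to PBE0-D3(BJ)/def2-TZVP//B3LYP-D3(BJ)/def2-SVP, in electronic energy in the gas phase, raises the barrier, counted from the reactant at its lowest located minimum, by 7.8 kcal/mol.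

Continuum solvent models come last, and they stay with the geometry's own level. For the polar medium, at B3LYP-D3(BJ)/def2-SVP, in electronic energy, a conductor-like polarizable continuum model of acetonitrile in place of the gas phase moves the barrier, counted from the reactant at its lowest located minimum, by 0.5 kcal/mol: the two values count as about the same, and at B3LYP-D3(BJ)/def2-SVP, in electronic energy, the SMD (solvation model based on density) continuum model of acetonitrile in place of the gas phase moves the barrier, counted from the reactant at its lowest located minimum, by 0.0 kcal/mol: the two values count as about the same. For the second medium, at B3LYP-D3(BJ)/def2-SVP, in electronic energy, a conductor-like polarizable continuum model of toluene in place of the gas phase moves the barrier, counted from the reactant at its lowest located minimum, by 0.2 kcal/mol: the two values count as about the same, and at B3LYP-D3(BJ)/def2-SVP, in electronic energy, the SMD (solvation model based on density) continuum model of toluene in place of the gas phase moves the barrier, counted from the reactant at its lowest located minimum, by 0.2 kcal/mol: the two values count as about the same.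

The step leads on to the products. The path carries a reaction energy that comes to -4.7 kcal/mol between the minima at the two ends of the path, in electronic energy at B3LYP-D3(BJ)/def2-SVP in the gas phase. It also carries a reaction energy that comes to 5.8 kcal/mol between the minima at the two ends of the path, in electronic energy at ωB97M-V/def2-TZVP//B3LYP-D3(BJ)/def2-SVP in the gas phase. The separated products stand at a reaction energy that comes to 16.0 kcal/mol between the separate, relaxed molecules of the two sides, in electronic energy at ωB97M-V/def2-TZVP//B3LYP-D3(BJ)/def2-SVP in the gas phase. The blind forecast of 12.0 kcal/mol for the reaction energy in electronic energy between the separate, relaxed molecules of the two sides at ωB97M-V/def2-TZVP//B3LYP-D3(BJ)/def2-SVP in the gas phase turned out 4.0 kcal/mol too low.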